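The case under discussion is a single step, drawn as `Clc1cccc(/[CH:5]=[CH:2]\[CH2:9][O:3][CH:8]=[CH2:1])c1>>Clc1cccc([C@H:5]([CH2:1][CH:8]=[O:3])[CH:2]=[CH2:9])c1`. On the reactant side, C5 carries the aryl ring, a benzene ring with a chlorine meta to the point of attachment, and one hydrogen. C5 is doubly bonded to C2, and C2 is joined to the methylene carbon C9. C9 bears the ether oxygen O3, and O3 is bonded to C8, the inner carbon of a vinyl group whose terminal methylene carbon is C1. The reactant is an allyl vinyl ether, and the atoms C1, C8, O3, C9, C2 and C5 make up an open chain of six atoms, with a double bond at each end and three single bonds between them. The aryl ring is the one substituent on this chain; every other position along it carries hydrogen.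

The product side contains an aldehyde: O3 is doubly bonded to C8, and C8 is attached to the methylene carbon C1. C1 is bonded to C5, which keeps the aryl ring and its hydrogen and also carries a vinyl group made up of C2 and C9. C5 therefore bears four different groups and is drawn with one configuration. Set side by side, the two structures require the following changes. C1-C5 forms, joining the two ends of the chain, and O3-C9 breaks at its middle. C8-O3 rises to a double bond, and C9-C2 rises to a double bond. C1-C8 drops to a single bond, and C2-C5 drops to a single bond. The step is a Claisen rearrangement, and no bond to the aryl ring or its chlorine changes. At the saddle point the reacting atoms form a ring of six atoms, in a boat shape.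

How high is the barrier to this reorganisation?

Energies are electronic, at B3LYP-D3(BJ)/def2-SVP; the barrier is counted from the minimum at the reactant end of the path; each number in a solvent rests on single points at the gas-phase geometries and is set against the gas phase; 0.5 kcal/mol or less counts as about the same. For this step the calculation gives a barrier of 33.3 kcal/mol in the gas phase. With the conductor-like model, acetonitrile lowers the barrier by 1.2 kcal/mol; toluene lowers it by 0.6 kcal/mol. With SMD, acetonitrile lowers the barrier by 0.7 kcal/mol; toluene lowers it by 0.3 kcal/mol: the second counts as about the same as in the gas phase. For each solvent the two continuum models, the conductor-like one and SMD, give barriers within 0.5 kcal/mol of each other. Charges are IAO charges. The labelled atoms are the six atoms of the chain as drawn, C1, C8, O3, C9, C2 and C5: at them C1-C5 forms, O3-C9 breaks, C8-O3 rises to a double bond, C9-C2 rises to a double bond, C1-C8 drops to a single bond and C2-C5 drops to a single bond. The labelled atoms bear 0.16 e more charge, whatever its sign, at the transition state than at the reactant end of the path. Of every 100 steps computed alike whose labelled atoms bear over 0.10 e more charge, signs aside, at the transition state, acetonitrile in the conductor-like model lowers the barrier in 64, leaves it about the same in 20 and raises it in 16: this step is one of the 64 with the lower barrier; in SMD acetonitrile lowers this step's barrier.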